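`CC[CH:4]=[N+:6]=[N-:9].CC(C)[C:2]#[CH:8]>>CC[C@H:4]1[N:6]=[N:9][CH:8]=[C:2]1C(C)C`

`COC(=O)[CH:4]=[N+:6]=[N-:9].CC(C)[C:2]#[CH:8]>>COC(=O)[C@@H:4]1[N:6]=[N:9][CH:8]=[C:2]1C(C)C`

The two reactions drawn here belong to one class: read from left to right, each is a 1,3-dipolar cycloaddition of a diazo compound to an alkyne.

The single change between the two structures lies on C4, the carbon end of the diazo unit: the ethyl member carries an ethyl group there, and the methoxycarbonyl member carries a methoxycarbonyl group, attached through its carbonyl carbon. A new bond forms at C4, which places the varied group directly on a reacting atom. Everything else in the drawings is common to both members. Each diazo compound contains the chain C4, N6, N9, drawn with double bonds along it, a formal positive charge on N6 and a formal negative charge on N9; C4 also bears one hydrogen. The partner in both reactions is one terminal alkyne: C8 bears a hydrogen, and C2 bears an isopropyl group. Two bonds form, C4-C2 and N9-C8, and none breaks. C4-N6 drops to a single bond, and C2-C8, a triple bond in the alkyne, is a double bond in the product. Each product is a five-membered ring of C4, N6, N9, C8 and C2, with N6 and N9 joined by a double bond. In it, C4 is a saturated ring carbon that keeps its hydrogen and the varied group.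

The energies at both levels rest on the geometries optimised at B3LYP-D3(BJ)/def2-SVP; every barrier below is an electronic energy in the gas phase; the two barriers have one kind of zero: the separated molecules; gaps of 1.0 kcal/mol or less are left uncalled.

The ethyl member's barrier stands at 17.5 kcal/mol and the methoxycarbonyl member's at 22.2 kcal/mol at M06-2X/def2-TZVP: the ethyl member has the lower one, by 4.7 kcal/mol.

At ωB97M-V/def2-TZVP the calculation gives 15.8 kcal/mol for the ethyl member and 20.0 kcal/mol for the methoxycarbonyl member; the gap is 4.2 kcal/mol, and the lower barrier is the ethyl member's.

Set against M06-2X/def2-TZVP, ωB97M-V/def2-TZVP moves the ethyl member's barrier by -1.7 kcal/mol and the methoxycarbonyl member's by -2.2 kcal/mol; the gap, the methoxycarbonyl member's barrier less the ethyl member's, goes from +4.7 kcal/mol to +4.2 kcal/mol: a move of 0.5 kcal/mol.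

Across 329 counted pairs of 315 reactions in this class, the same change of level moves a barrier by 1.7 kcal/mol in the median and a pair's gap by 0.2 kcal/mol, sizes without sign; eight of ten gaps move by 0.5 kcal/mol or less; the order that is called at M06-2X/def2-TZVP, in 252 pairs, stands at ωB97M-V/def2-TZVP in 239, is turned round in none and is too close to call in 13; this pair is among those counted.

When a further pair of the class is taken up, the gap at M06-2X/def2-TZVP stands for the gap at ωB97M-V/def2-TZVP, give or take 0.5 kcal/mol in eight cases of ten; a barrier by itself moves by 1.7 kcal/mol in the median, at least twice as far as a gap (0.2 kcal/mol); the 0.5 kcal/mol comes from the spread of the gaps' moves and holds nothing of the error of either level.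

For this pair the gap's move is 0.5 kcal/mol: within the 0.5 kcal/mol of eight in ten; the order of the two holds, with the ethyl member the lower at M06-2X/def2-TZVP as at ωB97M-V/def2-TZVP.

How often such an estimate holds was counted on some computed cases of the class; for further cases it may hold less often.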